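`C[C@@H:1]1[CH:2]=[C:4](C2CCCC2)[O:9]1`

Bonds to account for: O9-C1 breaks, and that is the one bond lost. Nothing forms between atoms that were apart. The other three bonds on the list stay in place and change order in the same step: O9-C4 rises to a double bond, C2-C1 rises to a double bond, and C4-C2 drops to a single bond. Whole thing as drawn: `C[C@@H:1]1[CH:2]=[C:4](C2CCCC2)[O:9]1>>C/[CH:1]=[CH:2]/[C:4](C1CCCC1)=[O:9]`.

Now the reactant, `C[C@@H:1]1[CH:2]=[C:4](C2CCCC2)[O:9]1`. It is a small ring, four-membered, made of three carbons and one oxygen, with one carbon-carbon double bond inside it. Going round the ring, the atoms run C1, C2, C4, O9 and back to C1. Substituents, atom by atom: C1 carries a methyl group and a hydrogen, and it is the one stereocentre in the drawing. C2 carries a hydrogen and nothing else. C4 carries a cyclopentyl group, joined through one of its ring carbons. O9 has no substituent, only its two ring neighbours. The cyclopentane ring is drawn the same on both sides of the arrow.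

Then the product, `C/[CH:1]=[CH:2]/[C:4](C1CCCC1)=[O:9]`. It is an open-chain ketone, and the small ring is gone. Tracking the groups: the methyl group stays on C1, which now has one hydrogen and is an alkene carbon, no longer a stereocentre. C2 keeps its hydrogen and is the link between the alkene and the carbonyl carbon. C4 is that carbonyl carbon, bonded to O9, C2 and the cyclopentyl group. O9 ends up as the carbonyl oxygen, a terminal atom attached to C4 alone. Read along the chain, that gives methyl, alkene, carbonyl, cyclopentyl. The methyl group and C4 stand on opposite sides of the alkene, the trans form as drawn.

This reaction's class has a card, which rests on 54 reactions of our own computing; each is, as drawn, a four-electron ring opening of a 2H-oxete, and has a path that joins its two ends; all of them are computed here along the path that forms the new stereogenic double bond in the (E) form, start from a 2H-oxete with two groups, one of them a methyl group, and have 10 to 16 non-hydrogen atoms in all. At ωB97M-V/def2-TZVP//B3LYP-D3(BJ)/def2-SVP in the gas phase, all energies are electronic; a barrier counts from the minimum at the reactant end of the path. The card's median barrier is 24.9 kcal/mol, and eight of ten of its barriers lie between 18.9 kcal/mol and 26.8 kcal/mol. As an estimate for a member left out, the median of the others has a mean absolute error of 2.8 kcal/mol; for 56% of the members it lies within two kcal/mol. Made without this reaction, the estimate is 24.9 kcal/mol. The barrier from the calculation itself is 26.5 kcal/mol. Among the card's barriers this one lies inside the span that holds eight of ten. At 1.6 kcal/mol too low, the estimate's miss is smaller than the card's mean error of 2.8 kcal/mol. At the saddle point, O9-C1 measures 1.96 Å to 2.07 Å in eight of ten of the card's reactions, 1.98 Å by the card's estimate and 1.97 Å in the calculation. Judged by how far the bond changes have come, the transition state is central.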